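Let us look at the bonds that have to be made and broken in `CN=[C:2]=[N:6]COC.[O:3]=[CH:9][OH:7]>>C/N=[C:2](/[NH:6]COC)[O:3][CH:9]=[O:7]`: N6-H7 and C2-O3 form, and O7-H7 breaks. As drawn, from left to right, this step is an addition of a carboxylic acid to a carbodiimide over a ring of six, giving the O-acylisourea. Partner A is `CN=[C:2]=[N:6]COC`, which bears C2 and N6, and partner B is `[O:3]=[CH:9][OH:7]`, which bears O3, O7, H7 and C9.

Reading on along the drawing, C2 sits between two nitrogens, N6 and the nitrogen that carries the methyl group, and N6 also carries the methoxymethyl group. C9 carries one hydrogen and the two oxygens O3 and O7. On the product side, O3-C9 drops to a single bond, C9-O7 rises to a double bond, and N6-C2 drops to a single bond. So H7 passes from O7 to N6, and O3 bonds to C2. Three questions stand on the board. Do these changes run over a single saddle point? Which of the bonds moves ahead of the others? And what does the passage cost?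

Taking the passage as a whole, the path has a single stage, and its transition state carries a single imaginary frequency of 422i cm-1. We take the ruler to that structure: the optimised geometry has 1.14 Å for N6-H7 and 2.14 Å for C2-O3 and 1.40 Å for O7-H7 at the transition state. The ends of the path offer the comparison, with N6-H7 at 1.02 Å and C2-O3 at 1.42 Å at the product end of the path, and O7-H7 at 1.01 Å at the reactant end of the path.

For the next questions, charges are IAO charges and bond orders are Wiberg bond orders in the IAO basis, at B3LYP-D3(BJ)/def2-SVP. How far has each bond come? N6-H7 stands at 64% of its change in bond order at the transition state, O7-H7 stands at 65% of its change in bond order, and C2-O3 stands at 23% of its change in bond order. What is the sequence along the path? Along the path N6-H7 changes before C2-O3, and along the path O7-H7 and N6-H7 change together. Where between the two ends do we stand? The saddle point is central, and the three forming and breaking bonds have made 50% of their change in bond order on average at the transition state. Which way does charge flow between the partners? Partner A has given up 0.27 e of charge at the transition state, and partner B has taken up 0.27 e of charge at the transition state.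

Now we turn to the energy. Unless the sentence names something else, read every energy as electronic energy at ωB97M-V/def2-TZVP on geometries from B3LYP-D3(BJ)/def2-SVP in the gas phase and every barrier as measured from the complex of the two partners. How high is the saddle point? The calculation gives a barrier of 16.1 kcal/mol at ωB97M-V/def2-TZVP//B3LYP-D3(BJ)/def2-SVP in the gas phase, in electronic energy, above the complex of the two partners. What does it cost to bend each partner into shape? The electronic distortion energy of partner B at B3LYP-D3(BJ)/def2-SVP in the gas phase, 46.2 kcal/mol, is larger than that of partner A, 13.0 kcal/mol. The two bent partners meet with an electronic interaction energy of -61.0 kcal/mol between the two distorted partners at the transition state at B3LYP-D3(BJ)/def2-SVP in the gas phase. Where does the step end? In the calculation, it closes with a reaction energy of -6.0 kcal/mol at ωB97M-V/def2-TZVP//B3LYP-D3(BJ)/def2-SVP in the gas phase, in electronic energy, between the minima at the two ends of the path.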